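`CS[c:9]1o[cH:7][cH:8][cH:6]1.CO/[CH:2]=[CH:3]/C#N`

Let us start with the bonds. C9-C3 forms and C7-C2 forms; those are the two new bonds, and nothing breaks outright. Around them the drawn double bonds are redistributed: C9-C6 drops to a single bond, C8-C7 drops to a single bond, C3-C2 drops to a single bond, and C6-C8 rises to a double bond.

Now the molecules. The furan `CS[c:9]1o[cH:7][cH:8][cH:6]1` carries a methylthio group on C9, next to the ring oxygen, while C7 on the other side of that oxygen bears only hydrogen. The alkene `CO/[CH:2]=[CH:3]/C#N` has a methoxy group on C2 and a cyano group on C3. We join the carbon with the methylthio group to the carbon with the cyano group, and the unsubstituted furan carbon to the carbon with the methoxy group. What comes out is the oxygen-bridged bicycle `CO[C@@H:2]1[C@H:7]2O[C@:9](SC)([CH:6]=[CH:8]2)[C@H:3]1C#N`. At the saddle point the reacting atoms form a ring of six atoms, and the approach is exo.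

The geometries, the saddle point's and those of the minima on both sides, were optimised at B3LYP-D3(BJ)/def2-SVP in the gas phase. All other levels we write on the board are single points on those geometries.

What do we want to know? How high is the barrier at the geometry's own level? What does each of the other levels make of it? And by how much does each one differ from the starting value?

One convention for the board: what follows is electronic energy at B3LYP-D3(BJ)/def2-SVP in the gas phase wherever nothing else is named, with each barrier counted from the separated molecules.

For the climb to the saddle point we write down a 20.7 kcal/mol barrier in electronic energy above the separated molecules at B3LYP-D3(BJ)/def2-SVP in the gas phase. We keep the functional and exchange the basis set, and the board shows a 20.5 kcal/mol barrier in electronic energy above the separated molecules at B3LYP-D3(BJ)/6-31G(d)//B3LYP-D3(BJ)/def2-SVP in the gas phase. Next in line is a 17.4 kcal/mol barrier in electronic energy above the separated molecules at PBE0-D3(BJ)/def2-SVP//B3LYP-D3(BJ)/def2-SVP in the gas phase. With the triple-zeta basis set we note a 20.7 kcal/mol barrier in electronic energy above the separated molecules at PBE0-D3(BJ)/def2-TZVP//B3LYP-D3(BJ)/def2-SVP in the gas phase. The last entry of the column is a 24.3 kcal/mol barrier in electronic energy above the separated molecules at ωB97X-D/def2-SVP//B3LYP-D3(BJ)/def2-SVP in the gas phase.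

The reaction energies get a column of their own. We begin with a reaction energy of -1.4 kcal/mol in electronic energy between the separate, relaxed molecules of the two sides at B3LYP-D3(BJ)/def2-SVP in the gas phase. Beside it stands a reaction energy of -3.3 kcal/mol in electronic energy between the separate, relaxed molecules of the two sides at B3LYP-D3(BJ)/6-31G(d)//B3LYP-D3(BJ)/def2-SVP in the gas phase. Then we have a reaction energy of -9.7 kcal/mol in electronic energy between the separate, relaxed molecules of the two sides at PBE0-D3(BJ)/def2-SVP//B3LYP-D3(BJ)/def2-SVP in the gas phase. After that, a reaction energy of -6.0 kcal/mol in electronic energy between the separate, relaxed molecules of the two sides at PBE0-D3(BJ)/def2-TZVP//B3LYP-D3(BJ)/def2-SVP in the gas phase. The column closes with a reaction energy of -6.9 kcal/mol in electronic energy between the separate, relaxed molecules of the two sides at ωB97X-D/def2-SVP//B3LYP-D3(BJ)/def2-SVP in the gas phase.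

Now the shifts of the barrier, in the same order of levels. Set against B3LYP-D3(BJ)/def2-SVP, B3LYP-D3(BJ)/6-31G(d)//B3LYP-D3(BJ)/def2-SVP moves the barrier, counted from the separated molecules, by 0.2 kcal/mol, which counts as about the same, both in electronic energy in the gas phase. Set against B3LYP-D3(BJ)/def2-SVP, PBE0-D3(BJ)/def2-SVP//B3LYP-D3(BJ)/def2-SVP lowers the barrier, counted from the separated molecules, by 3.2 kcal/mol, both in electronic energy in the gas phase. Set against B3LYP-D3(BJ)/def2-SVP, PBE0-D3(BJ)/def2-TZVP//B3LYP-D3(BJ)/def2-SVP moves the barrier, counted from the separated molecules, by 0.0 kcal/mol, which counts as about the same, both in electronic energy in the gas phase. Set against B3LYP-D3(BJ)/def2-SVP, ωB97X-D/def2-SVP//B3LYP-D3(BJ)/def2-SVP raises the barrier, counted from the separated molecules, by 3.6 kcal/mol, both in electronic energy in the gas phase.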